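How high is the barrier of this step, and how far does the number differ from one level of theory to another?

Let's begin with the groups in the drawing: `C/[C:2]([CH3:6])=[C:7](\Cl)[CH:9]=[O:3]>>C[C:2](=[CH2:6])/[C:7](Cl)=[CH:9]\[OH:3]`. C2 carries two methyl groups, and one of them, C6, holds the hydrogen H6. C2 is double-bonded to C7, which carries the chlorine atom. Also on C7 sits the aldehyde group, with C9 as its carbon and O3 as its oxygen. So H6 starts at one end of the chain C6, C2, C7, C9, O3, and on the right of the arrow it stands at the other end.

Now read the bonds across the arrow. H6-C6 breaks and H6-O3 forms. C6-C2 rises to a double bond, and so does C7-C9. C2-C7 drops to a single bond, and C9-O3 does too.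

The step drawn here, read from left to right, is a [1,5] sigmatropic shift of hydrogen from a methyl group, cis to the carbonyl group, to the oxygen of an enone or enal, giving a dienol.

The saddle point and the minima on both sides were optimised at B3LYP-D3(BJ)/def2-SVP. Every other level here is a single point on those structures. That leaves two questions for each level: how high is the barrier, and what separates reactant and product?

What follows is electronic energy at B3LYP-D3(BJ)/def2-SVP in the gas phase wherever nothing else is named, with each barrier counted from the reactant at its lowest located minimum. For the geometry's own level, the calculation has a 28.7 kcal/mol barrier at B3LYP-D3(BJ)/def2-SVP in the gas phase, in electronic energy, above the reactant at its lowest located minimum. Reactant and product are separated by a reaction energy of 12.3 kcal/mol at B3LYP-D3(BJ)/def2-SVP in the gas phase, in electronic energy, between the reactant and the product, each at its lowest located minimum.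

Now take the first of the single points. Here the step has a 31.0 kcal/mol barrier at M06-2X/6-311+G(d,p)//B3LYP-D3(BJ)/def2-SVP in the gas phase, in electronic energy, above the reactant at its lowest located minimum. Its two minima are separated by a reaction energy of 9.1 kcal/mol at M06-2X/6-311+G(d,p)//B3LYP-D3(BJ)/def2-SVP in the gas phase, in electronic energy, between the reactant and the product, each at its lowest located minimum. Set against B3LYP-D3(BJ)/def2-SVP, M06-2X/6-311+G(d,p)//B3LYP-D3(BJ)/def2-SVP raises the barrier, counted from the reactant at its lowest located minimum, by 2.3 kcal/mol, both in electronic energy in the gas phase.

What happens when the functional stays and the basis set is exchanged? The step then has a 30.6 kcal/mol barrier at M06-2X/def2-TZVP//B3LYP-D3(BJ)/def2-SVP in the gas phase, in electronic energy, above the reactant at its lowest located minimum. Between its minima lies a reaction energy of 8.8 kcal/mol at M06-2X/def2-TZVP//B3LYP-D3(BJ)/def2-SVP in the gas phase, in electronic energy, between the reactant and the product, each at its lowest located minimum. Set against B3LYP-D3(BJ)/def2-SVP, M06-2X/def2-TZVP//B3LYP-D3(BJ)/def2-SVP raises the barrier, counted from the reactant at its lowest located minimum, by 1.9 kcal/mol, both in electronic energy in the gas phase.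

And when the basis set stays and the functional is exchanged? This last single point brings a 31.0 kcal/mol barrier at ωB97M-V/def2-TZVP//B3LYP-D3(BJ)/def2-SVP in the gas phase, in electronic energy, above the reactant at its lowest located minimum. For the two minima it brings a reaction energy of 10.4 kcal/mol at ωB97M-V/def2-TZVP//B3LYP-D3(BJ)/def2-SVP in the gas phase, in electronic energy, between the reactant and the product, each at its lowest located minimum. Set against B3LYP-D3(BJ)/def2-SVP, ωB97M-V/def2-TZVP//B3LYP-D3(BJ)/def2-SVP raises the barrier, counted from the reactant at its lowest located minimum, by 2.3 kcal/mol, both in electronic energy in the gas phase.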